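Put yourself in the forecaster's seat, with only the drawn structures in view. The forecaster thought at once of a ring closure in which both new bonds would be made in one event. Before we follow that thought, let us name the players: partner A is `[CH2:5]=[CH:7]/[CH:1]=[CH:9]/Br`, which bears C1, C5, C7 and C9, and partner B is `O=C1[CH:2]=[CH:4]C(=O)O1`, which bears C2 and C4. Here is the whole change with its labels: `Br/[CH:9]=[CH:1]/[CH:7]=[CH2:5].O=C1OC(=O)[CH:4]=[CH:2]1>>O=C1OC(=O)[C@H:4]2[C@@H:9](Br)[CH:1]=[CH:7][CH2:5][C@@H:2]12`.

What can you read off the drawing yourself? C5-C2 forms and C9-C4 forms. C7-C1 rises to a double bond. C5-C7 drops to a single bond, C1-C9 drops to a single bond, and C2-C4 drops to a single bond. The bromine stands on C9, while C5 is a plain methylene end. The reacting atoms form a ring of six atoms at the transition state, and the arrangement studied is the endo one.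

Now the forecaster's reasoning. The forecaster argued that the two ends of the four-carbon chain should not behave alike. It reasoned that the carbon bearing bromine would be the more encumbered and more perturbed terminus. The unsubstituted end was expected to be the more nucleophilic one and to reach its counterpart more readily. The forecaster concluded that the distance at C5 should be the shorter of the two at the saddle point. It thought that both distances would lie in the range usual for additions of this kind.

What about the height of the climb? The forecaster reasoned that bromine would add something to the cost, and that the chain would also have to be locked into the shape that lets both ends reach. It expected a further price for bringing two molecules into one. Where along the way would the saddle point sit? The forecaster judged that the reaction should release energy and that the new bonds would still be long there, so it expected an early transition state.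

So much for looking. Turn now to the geometry. The optimised saddle point has C5-C2 at 2.15 Å at the transition state. On this distance, the forecast of 2.15 Å for C5-C2 was exactly right, which counts as a hit. The other new contact appears as C9-C4 at 2.33 Å. The forecast of 2.35 Å for C9-C4 was 0.02 Å too long, which counts as a hit.

How far have the bonds come at that point? A word on definitions is needed here: bond orders are Wiberg bond orders in the IAO basis and charges are IAO charges, at B3LYP-D3(BJ)/def2-SVP. By that count, C5-C2 has covered 39% of the way to its product bond order at the transition state, and C9-C4 has covered 30% of the way to its product bond order. As a single figure, the two forming bonds have made 34% of their change in bond order on average. As for the place of the saddle point on the path, the blind forecast that the transition state would be early holds: the transition state is early.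

Does charge move between the two molecules? In the calculation partner A has given up 0.18 e of charge at the transition state, and partner B has taken up 0.18 e of charge at the transition state.

That leaves the energy, and you need the convention before any value: barriers are counted from the separated molecules; unless something else is named they are given in free energy (low modes after Grimme, 1 atm), in the gas phase, at ωB97M-V/def2-TZVP//B3LYP-D3(BJ)/def2-SVP. What does it cost to bend the two molecules into shape, and what comes back? At the simpler level, the 19.3 kcal/mol of electronic energy to distort partner A, the 9.5 kcal/mol of electronic energy to distort partner B and the electronic interaction energy of -21.9 kcal/mol between them add up to the barrier of 6.9 kcal/mol in electronic energy above the separated molecules at B3LYP-D3(BJ)/def2-SVP in the gas phase. The whole reaction has a reaction energy in free energy (low modes after Grimme, 1 atm) between the separate, relaxed molecules of the two sides at ωB97M-V/def2-TZVP//B3LYP-D3(BJ)/def2-SVP in the gas phase that comes to -27.0 kcal/mol. And how high is the climb itself? The computed answer is a barrier of 29.5 kcal/mol in free energy (low modes after Grimme, 1 atm) above the separated molecules at ωB97M-V/def2-TZVP//B3LYP-D3(BJ)/def2-SVP in the gas phase. Set against that value, the blind forecast of 24.0 kcal/mol for the barrier in free energy (low modes after Grimme, 1 atm) above the separated molecules at ωB97M-V/def2-TZVP//B3LYP-D3(BJ)/def2-SVP in the gas phase was 5.5 kcal/mol too low.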